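I start with the drawing. `NC(=O)[C@@H:4]1[CH:2]=[CH:3][CH2:5]1>>NC(=O)/[CH:4]=[CH:2]/[CH:3]=[CH2:5]` On the left I see a ring of four carbons: C4, C2, C3 and C5. C4 carries the amide group and one hydrogen. C2 and C3 share the ring's double bond. C5 is a plain methylene, joined to C3 and to C4. On the right I see an open chain, with the amide group on C4, then C2, then C3, and a methylene end at C5.

So I write down the changes. C4-C5 breaks. C4-C2 rises to a double bond. C3-C5 rises to a double bond. C2-C3 drops to a single bond. I commit to that list.

The step drawn here, read from left to right, is an electrocyclic ring opening of a cyclobutene.

Now the forecast from the structures. The forecaster reasoned that the amide group on C4 would help the breaking carbon through conjugation. It thought that the barrier should sit under that of the unsubstituted parent. The forecaster also reasoned that opening the ring and extending conjugation into the carbonyl group would make the step downhill.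

I need an energy now. The level is ωB97M-V/def2-TZVP//B3LYP-D3(BJ)/def2-SVP in the gas phase and the energies are given in electronic energy, unless something else is named; a barrier is counted from the reactant at its lowest located minimum.

How high is the climb? The calculation gives a 34.9 kcal/mol barrier in electronic energy above the reactant at its lowest located minimum at ωB97M-V/def2-TZVP//B3LYP-D3(BJ)/def2-SVP in the gas phase. The blind forecast of 31.0 kcal/mol for the barrier in electronic energy above the reactant at its lowest located minimum at ωB97M-V/def2-TZVP//B3LYP-D3(BJ)/def2-SVP in the gas phase lies 3.9 kcal/mol under the calculated value.

Where does my count start? I move to the minimum that the path itself starts from. There I have a 33.6 kcal/mol barrier in electronic energy above the minimum at the reactant end of the path at ωB97M-V/def2-TZVP//B3LYP-D3(BJ)/def2-SVP in the gas phase.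

Next I keep the geometries and change the method. On the geometries optimised at B3LYP-D3(BJ)/def2-SVP, the saddle point's and those of the minima on both sides, the barrier in electronic energy above the reactant at its lowest located minimum in the gas phase comes to 31.7 kcal/mol at B3LYP-D3(BJ)/def2-SVP, 33.8 kcal/mol at PBE0-D3(BJ)/def2-TZVP, 35.8 kcal/mol at ωB97X-D/def2-TZVP and 34.9 kcal/mol at ωB97M-V/def2-TZVP. I want each shift on its own, taken against the method of the geometries. Going from B3LYP-D3(BJ)/def2-SVP to PBE0-D3(BJ)/def2-TZVP//B3LYP-D3(BJ)/def2-SVP, in electronic energy in the gas phase, raises the barrier, counted from the reactant at its lowest located minimum, by 2.1 kcal/mol. Going from B3LYP-D3(BJ)/def2-SVP to ωB97X-D/def2-TZVP//B3LYP-D3(BJ)/def2-SVP, in electronic energy in the gas phase, raises the barrier, counted from the reactant at its lowest located minimum, by 4.1 kcal/mol.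

Where does the step lead? I take the two ends of the path. The calculation arrives at a reaction energy in electronic energy between the minima at the two ends of the path at ωB97M-V/def2-TZVP//B3LYP-D3(BJ)/def2-SVP in the gas phase that comes to -9.4 kcal/mol. A second value for those ends is a reaction energy in electronic energy between the minima at the two ends of the path at B3LYP-D3(BJ)/def2-SVP in the gas phase that comes to -13.4 kcal/mol. I turn to the two sides as relaxed molecules, and there I have a reaction energy in electronic energy between the separate, relaxed molecules of the two sides at ωB97M-V/def2-TZVP//B3LYP-D3(BJ)/def2-SVP in the gas phase that comes to -11.0 kcal/mol. The blind forecast of -12.0 kcal/mol for the reaction energy in electronic energy between the separate, relaxed molecules of the two sides at ωB97M-V/def2-TZVP//B3LYP-D3(BJ)/def2-SVP in the gas phase lies 1.0 kcal/mol under the calculated value and counts as a hit.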